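Let us start with what sits on the reacting atoms in `[N-:4]=[N+:3]=[O:2].C[C:6]#[C:7]c1ccoc1>>C[c:6]1[o:2][n:3][n:4][c:7]1-c1ccoc1`. C6 carries a methyl group, and C7 carries a furan ring. In the other partner, O2 and N4 are the two ends of a chain of three atoms, with N3 in the middle. As drawn, O2-C6 forms and N4-C7 forms, and the product has a ring of five atoms.

As drawn, from left to right, this step is a 1,3-dipolar cycloaddition of nitrous oxide to an alkyne.

What would we say from the drawing alone? The forecaster reasoned that nitrous oxide was a sluggish partner. It reasoned that the linear dipole must distort before new bonding repaid the cost. The forecaster expected a hard climb for two unactivated partners. Beyond the climb, one would expect the two new bonds to pay back part of that cost. The forecaster reasoned that the dipole gave up very strong bonding. It expected the new ring to repay only a small share of that. The forecaster expected an exothermic step all the same. It expected that release to stay restrained.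

Now we need a convention: the level is ωB97M-V/def2-TZVP//B3LYP-D3(BJ)/def2-SVP in the gas phase, the energies are given in electronic energy and a barrier is counted from the separated molecules, unless something else is named. We take the bare climb to begin with. The calculation finds a barrier that comes to 29.0 kcal/mol in electronic energy above the separated molecules at ωB97M-V/def2-TZVP//B3LYP-D3(BJ)/def2-SVP in the gas phase. On this climb, the blind forecast of 34.0 kcal/mol for the barrier in electronic energy above the separated molecules at ωB97M-V/def2-TZVP//B3LYP-D3(BJ)/def2-SVP in the gas phase lies 5.0 kcal/mol over the calculated value.

Let us walk through the kinds of energy. With zero-point energy in the count we have a barrier that comes to 29.7 kcal/mol in electronic energy with zero-point energy above the separated molecules at ωB97M-V/def2-TZVP//B3LYP-D3(BJ)/def2-SVP in the gas phase. For enthalpy we write a barrier that comes to 28.9 kcal/mol in enthalpy above the separated molecules at ωB97M-V/def2-TZVP//B3LYP-D3(BJ)/def2-SVP in the gas phase. Free energy comes next, and the harmonic treatment gives a barrier that comes to 41.6 kcal/mol in free energy (harmonic, 1 atm) above the separated molecules at ωB97M-V/def2-TZVP//B3LYP-D3(BJ)/def2-SVP in the gas phase. With the low modes handled after Grimme we have a barrier that comes to 41.2 kcal/mol in free energy (low modes after Grimme, 1 atm) above the separated molecules at ωB97M-V/def2-TZVP//B3LYP-D3(BJ)/def2-SVP in the gas phase. The standard state of a free energy for dissolved species is the reference concentration to which each species is referred, a molar one in place of a gas pressure. On that footing the harmonic treatment gives a barrier that comes to 39.7 kcal/mol in free energy (harmonic, 1 M) above the separated molecules at ωB97M-V/def2-TZVP//B3LYP-D3(BJ)/def2-SVP in the gas phase. The Grimme treatment gives a barrier that comes to 39.3 kcal/mol in free energy (low modes after Grimme, 1 M) above the separated molecules at ωB97M-V/def2-TZVP//B3LYP-D3(BJ)/def2-SVP in the gas phase.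

Where do we start counting? The two partners also form a complex at the reactant end of the path. From that complex we have a barrier that comes to 31.9 kcal/mol in electronic energy above the complex of the two partners at ωB97M-V/def2-TZVP//B3LYP-D3(BJ)/def2-SVP in the gas phase. The harmonic free energy from that complex stands at a barrier that comes to 35.5 kcal/mol in free energy (harmonic, 1 atm) above the complex of the two partners at ωB97M-V/def2-TZVP//B3LYP-D3(BJ)/def2-SVP in the gas phase. Counted from the complex of the two partners the barrier in electronic energy at B3LYP-D3(BJ)/def2-SVP in the gas phase is 4.5 kcal/mol higher than counted from the separated molecules. Keep basis-set superposition in mind: with a double-zeta basis, partners that sit close use each other's basis functions, so the complex and the saddle point both come out a few kcal/mol too low relative to the separated molecules.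

Where does the step lead? The path ends with a -42.3 kcal/mol reaction energy in electronic energy between the minima at the two ends of the path at ωB97M-V/def2-TZVP//B3LYP-D3(BJ)/def2-SVP in the gas phase. Next comes a -39.4 kcal/mol reaction energy in electronic energy between the minima at the two ends of the path at B3LYP-D3(BJ)/def2-SVP in the gas phase. The relaxed molecules show a -45.4 kcal/mol reaction energy in electronic energy between the separate, relaxed molecules of the two sides at ωB97M-V/def2-TZVP//B3LYP-D3(BJ)/def2-SVP in the gas phase. The blind forecast of -20.0 kcal/mol for the reaction energy in electronic energy between the separate, relaxed molecules of the two sides at ωB97M-V/def2-TZVP//B3LYP-D3(BJ)/def2-SVP in the gas phase lies 25.4 kcal/mol over the calculated value.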